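`C[Si](C)(C)O[C@H:3]([O:5][CH:1]=[CH2:7])[CH:6]=[CH2:2]>>C[Si](C)(C)O/[CH:3]=[CH:6]/[CH2:2][CH2:7][CH:1]=[O:5]`

`COC[C@H:3]([O:5][CH:1]=[CH2:7])[CH:6]=[CH2:2]>>COC/[CH:3]=[CH:6]/[CH2:2][CH2:7][CH:1]=[O:5]`

Read from left to right, both reactions drawn here are of one class: each is a Claisen-type [3,3]-sigmatropic rearrangement of an allyl vinyl or allyl aryl ether, sulfide or amine.

One group on C3 is all that separates the two structures: the trimethylsiloxy member carries a trimethylsiloxy group there, bonded through oxygen, and the methoxymethyl member carries a methoxymethyl group, bonded through its methylene carbon. The rest of the two starting ethers is identical. C3 also holds one hydrogen, the oxygen O5 and the vinyl carbon C6, and C6 is double-bonded to the end carbon C2. O5 in turn holds a vinyl group, with C1 double-bonded to C7. Each molecule is an allyl vinyl ether, with the atoms C7, C1, O5, C3, C6 and C2 in one unbroken chain. In both reactions the new C7-C2 bond forms and O5-C3 breaks. C1-O5 rises to a double bond, C3-C6 rises to a double bond, C7-C1 drops to a single bond and C6-C2 drops to a single bond. The changed group sits right on a reacting atom: C3 loses its bond to O5 and keeps that group. Each product is an open-chain aldehyde, with C1 as the aldehyde carbon, joined through C7 and C2 to a trans double bond between C6 and C3. The trimethylsiloxy member's product has the trimethylsiloxy group on C3 of that double bond, and the methoxymethyl member's product has the methoxymethyl group there.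

For either member a barrier is the height above the reactant at its lowest located minimum; each structure is the one optimised in the gas phase, with the solvent model added by a single-point calculation; the barriers are given in electronic energy, all of them at B3LYP-D3(BJ)/def2-SVP; a gap is called only where it is larger than 1.0 kcal/mol. The barriers in the gas phase are 21.2 kcal/mol for the trimethylsiloxy member and 26.2 kcal/mol for the methoxymethyl member; the gap is 5.0 kcal/mol, and the lower barrier is the trimethylsiloxy member's. The trimethylsiloxy member comes to a barrier of 20.4 kcal/mol in a conductor-like polarizable continuum model of acetonitrile, the methoxymethyl member to one of 25.0 kcal/mol: the trimethylsiloxy member has the lower barrier, by 4.6 kcal/mol. With the change of medium the trimethylsiloxy member's barrier moves by -0.8 kcal/mol and the methoxymethyl member's by -1.2 kcal/mol; the methoxymethyl member's barrier less the trimethylsiloxy member's makes a gap of +5.0 kcal/mol before the change and of +4.6 kcal/mol after, a move of 0.4 kcal/mol. Over 1,479 counted pairs, made of 1,517 reactions of this class, by size, the median move is 1.3 kcal/mol for a barrier and 0.4 kcal/mol for a gap, and eight gaps of ten move by 1.0 kcal/mol or less; the order that is called in the gas phase, in 855 pairs, stands in the conductor-like model of acetonitrile in 730, is turned round in 1 and is too close to call in 124; the count takes in this pair too. With a further pair of the class in view, the estimate of the gap in the conductor-like model of acetonitrile is the gap in the gas phase, to within 1.0 kcal/mol in eight cases of ten; a single barrier is another matter: its median move, 1.3 kcal/mol, is at least twice the gap's, 0.4 kcal/mol; these numbers leave aside how near the continuum model comes to the truth. This pair's gap moves by 0.4 kcal/mol, within the allowance of 1.0 kcal/mol; the pair's order holds: the trimethylsiloxy member has the lower barrier in the gas phase and in the conductor-like model of acetonitrile.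

How often such an estimate holds was counted on some computed cases of the class; for further cases it may hold less often.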